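What can anyone know before a calculation? The forecaster had the structures, the list of bonds that change, the level and the medium. It had no energy, no distance and no bond order.

The labelled step is `C=C/[C:2](CC)=[CH:5]\[CH:1]=[CH:7]/[CH3:3]>>C=C[C@@H:2](CC)/[CH:5]=[CH:1]\[CH:7]=[CH2:3]`. Read off the drawing, H3 starts on the methyl carbon C3, at one end of a chain that runs C3, C7, C1, C5, C2. Besides the chain, C2 carries an ethyl group and a vinyl group. H3-C3 breaks and H3-C2 forms in the same step. C3-C7 and C1-C5 rise to double bonds, while C7-C1 and C5-C2 drop to single bonds. C2 ends as a saturated carbon that bears the former H3, the ethyl group, the vinyl group and the rest of the chain.

A drawing cannot say how high the pass lies, how long the two partial bonds to H3 are, or where along the path the transition state falls. Those three things have to be reasoned toward.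

The forecaster reasoned that the hydrogen must cross an unfavourable geometry with hardly any charge separation to stabilise it. It thought that this crossing should be the source of the barrier. It thought the fully conjugated triene of the reactant should lie below the product, which would keep only a conjugated diene and an isolated vinyl group. The forecaster judged that this should make the step endothermic and add slightly to the barrier. It pictured the hydrogen roughly midway between C3 and C2 in an essentially central transition state. The forecaster expected both partial bonds to H3 to be stretched about equally, with H3-C2 marginally shorter than H3-C3.

Each of those claims now needs its number, and a claim about height needs a convention before it means anything. The level is ωB97M-V/def2-TZVP//B3LYP-D3(BJ)/def2-SVP in the gas phase and the energies are given in electronic energy, unless something else is named; a barrier is counted from the reactant at its lowest located minimum.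

Is there one pass between the two ends, or a resting place along the way? The path runs in one stage, and its saddle point has a single imaginary frequency of 1458i cm-1.

How do the two ends compare with each other? The calculation reports a reaction energy of 5.5 kcal/mol in electronic energy between the separate, relaxed molecules of the two sides at ωB97M-V/def2-TZVP//B3LYP-D3(BJ)/def2-SVP in the gas phase.

The pass itself is the next thing to pin down. In the calculation it comes out as a 43.6 kcal/mol barrier in electronic energy above the reactant at its lowest located minimum at ωB97M-V/def2-TZVP//B3LYP-D3(BJ)/def2-SVP in the gas phase. The blind forecast of 38.0 kcal/mol for the barrier in electronic energy above the reactant at its lowest located minimum at ωB97M-V/def2-TZVP//B3LYP-D3(BJ)/def2-SVP in the gas phase lies 5.6 kcal/mol under the calculated value.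

What has to be known next is where the hydrogen stands at that point. Take the receiving carbon. The finished bond in the product has H3-C2 at 1.11 Å at the product end of the path, and the saddle point has H3-C2 at 1.48 Å at the transition state. The forecast of 1.42 Å for H3-C2 is 0.06 Å shorter than the calculated value and counts as a hit.

Then the carbon that gives the hydrogen up. The computed path starts with H3-C3 at 1.10 Å at the reactant end of the path and arrives at H3-C3 at 1.43 Å at the transition state. The forecast of 1.44 Å for H3-C3 is 0.01 Å longer than the calculated value and counts as a hit.

Which of the two distances is the smaller? H3-C3 at the transition state, 1.43 Å, is shorter than H3-C2, 1.48 Å.

Lengths are one measure, and a sceptic wants a second. By bond order is meant the Wiberg bond order in the IAO basis, by charge the IAO charge, at B3LYP-D3(BJ)/def2-SVP. The two partial bonds to the hydrogen stand at H3-C2 with a bond order of 0.42 at the transition state and H3-C3 with a bond order of 0.47. Along the carbon chain the calculation has C3-C7 with a bond order of 1.43 and C1-C5 with a bond order of 1.54. Beside them stand C7-C1 with a bond order of 1.38 and C5-C2 with a bond order of 1.27.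

How far have the two bonds to the hydrogen come? H3-C2 stands at 47% of its change in bond order, and H3-C3 stands at 52% of its change in bond order. The two forming and breaking bonds have made 49% of their change in bond order on average, with a synchronicity of 0.95 at the transition state.

Does the motion across the saddle point tell the same thing? Of the stretching of the two forming and breaking bonds in the imaginary mode, H3-C2 makes up 50%, and of the stretching of the two forming and breaking bonds in the imaginary mode, H3-C3 makes up 50%. Along the path H3-C3 and H3-C2 change together.

That leaves the look of the transition state. The blind forecast that the transition state would be central holds: the transition state is central.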